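The forecaster started from one drawing and nothing else: `CC[N+:2](=[CH2:8])[O-:5].CN(C)/[CH:6]=[CH:7]/C#N>>CC[N:2]1[CH2:8][C@@H:6](N(C)C)[C@H:7](C#N)[O:5]1`. The forecaster thought first of the two ends of each molecule and of which end should meet which. The step drawn here, read from left to right, is a 1,3-dipolar cycloaddition of a nitrone to an alkene. Partner A is `[CH2:8]=[N+:2]([O-:5])CC`, which bears N2, O5 and C8, and partner B is `CN(C)/[CH:6]=[CH:7]/C#N`, which bears C6 and C7.

Anyone can read the basics off the drawing. The dimethylamino group stands on C6, the cyano group stands on C7, and an ethyl group stands on N2. Two bonds form, C8-C6 and O5-C7. C8-N2 drops to a single bond and C6-C7 drops to a single bond. The product is a ring of five atoms, N2, C8, C6, C7 and O5, with the oxygen bonded to the nitrogen.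

The forecaster mistakenly reasoned that the dimethylamino group would make C6 rich in electrons and that the cyano group would leave C7 poor in them, when in fact these groups make C7 the electron-rich end and C6 the electron-poor one. It judged that C8 would be the electrophilic end of partner A and that O5 would be the nucleophilic end. From its mistaken picture of partner B, the forecaster concluded that pairing C8 with C6 and O5 with C7 would be an electronic match, though it is really a mismatch. Such a match, the forecaster supposed, should lower the barrier below what an unactivated alkene would need. The forecaster expected C8-C6 to be the shorter forming bond at the transition state, because it pictured the strongest interaction between those two carbons. O5-C7 should stay the longer one, being the weaker and more polar contact. The forecaster concluded that the transition state would be early, with both forming bonds still long and the ring still open.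

A chemist planning this addition wants three answers from the calculation: how long the two new bonds are at the saddle point, how far the change has gone there, and how high the climb is. Begin with the saddle point itself. The reacting atoms form a ring of five atoms there, and the shape is endo, with the cyano group as the reference. The optimised structure has a single imaginary frequency of 517i cm-1. Of the stretching of the two forming bonds in the imaginary mode, C8-C6 makes up 79%.

Take the new carbon-carbon bond. The calculation finds C8-C6 at 1.98 Å at the transition state. The forecast of 2.20 Å for C8-C6 proved 0.22 Å too long. The bond on the oxygen side stands at O5-C7 at 2.12 Å. The forecast of 2.42 Å for O5-C7 proved 0.30 Å too long. The finished ring has C8-C6 at 1.56 Å at the product end of the path and O5-C7 at 1.43 Å.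

Lengths are one measure of progress, and bond orders are another. For those numbers, the charges are IAO charges and the bond orders are of Wiberg's kind, in the IAO basis, at B3LYP-D3(BJ)/def2-SVP. The bond order of C8-C6 at the transition state, 0.53, is larger than that of O5-C7, 0.34. C8-C6 has covered 56% of the way to its product bond order at the transition state, and O5-C7 has covered 35% of the way to its product bond order. The old bonds are worth a look too, and the saddle point has a bond order of 1.26 for C8-N2, a bond order of 1.28 for C6-C7 and a bond order of 1.26 for N2-O5. The two forming bonds have made 46% of their change in bond order on average. The blind forecast that the transition state would be early does not hold: the transition state is central. Along the path the bonds change in one stage.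

Next comes the charge on the two molecules. Partner A has given up 0.04 e of charge at the transition state, and partner B has taken up 0.04 e of charge at the transition state. Atom by atom, the oxygen end starts with a charge of -0.52 e on O5 at the reactant end of the path and moves to a charge of -0.38 e on O5 at the transition state. The carbon it attacks starts with a charge of -0.31 e on C7 at the reactant end of the path and moves to a charge of -0.18 e on C7 at the transition state.

That leaves the energies, the part a chemist reads with a reaction plan in mind. For these, what follows is enthalpy at ωB97M-V/def2-TZVP on geometries from B3LYP-D3(BJ)/def2-SVP in the gas phase, with each barrier counted from the complex of the two partners, wherever nothing else is named. Bending the two molecules into shape has its price. The electronic distortion energy of partner A at B3LYP-D3(BJ)/def2-SVP in the gas phase, 21.6 kcal/mol, is larger than that of partner B, 17.5 kcal/mol. The 21.6 kcal/mol of electronic energy to distort partner A, the 17.5 kcal/mol of electronic energy to distort partner B and the electronic interaction energy of -22.3 kcal/mol between them add up to the barrier of 16.8 kcal/mol in electronic energy above the separated molecules at B3LYP-D3(BJ)/def2-SVP in the gas phase. Over the whole step the calculation arrives at a reaction energy of -9.7 kcal/mol at ωB97M-V/def2-TZVP//B3LYP-D3(BJ)/def2-SVP in the gas phase, in enthalpy, between the minima at the two ends of the path. The climb itself comes out as a barrier of 29.3 kcal/mol at ωB97M-V/def2-TZVP//B3LYP-D3(BJ)/def2-SVP in the gas phase, in enthalpy, above the complex of the two partners. The blind forecast of 14.0 kcal/mol for the barrier in enthalpy above the complex of the two partners at ωB97M-V/def2-TZVP//B3LYP-D3(BJ)/def2-SVP in the gas phase proved 15.3 kcal/mol too low.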